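The cyclopropyl member: `O=c1o[cH:1][cH:9][cH:6][cH:8]1.C1CC1[CH:5]=[CH2:7]>>O=C1O[C@@H:1]2[CH:9]=[CH:6][C@H:8]1[C@@H:5](C1CC1)[CH2:7]2`

The oxazol-2-yl member: `O=c1o[cH:1][cH:9][cH:6][cH:8]1.c1coc([CH:5]=[CH2:7])n1>>O=C1O[C@H:1]2[CH:9]=[CH:6][C@@H:8]1[C@H:5](c1ncco1)[CH2:7]2`

Each of the two reactions drawn here, read from left to right, is a Diels-Alder reaction of a 2-pyrone with an alkene.

Same in both members: the pyrone `O=c1[cH:8][cH:6][cH:9][cH:1]o1`, a six-membered ring holding one oxygen, with a carbonyl carbon next to that oxygen. The other four ring carbons run C1, C9, C6, C8, with C1 bonded to the ring oxygen and C8 bonded to the carbonyl carbon. Also the same: the partner is an alkene with one group on it, and its double bond is C5-C7, with C7 as the bare methylene end. Two bonds form, C8-C5 and C1-C7, and no bond breaks. C5-C7 drops to a single bond. In the pyrone, C8-C6 and C9-C1 each drop to a single bond, and C6-C9 rises to a double bond.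

The one group changed sits on C5, an atom that gains a bond. The cyclopropyl group is a three-membered carbon ring. The oxazol-2-yl group is a five-membered ring holding one nitrogen and one oxygen, bound through the carbon between them. Each product is a bicyclic lactone with C1 and C8 as bridgeheads. Three bridges link them: the ring oxygen with the carbonyl carbon, the C9-C6 double bond, and C7 with C5, which carries the group.

All barriers here come from one level, B3LYP-D3(BJ)/def2-SVP, in the gas phase; each structure is optimised at B3LYP-D3(BJ)/def2-SVP, and the harmonic frequencies are computed on it at the same level; at 1.0 kcal/mol or less a gap counts as too close to call; the zero of both barriers is the separated molecules; a zero-point-corrected energy holds the electronic energy and the zero-point energy of the harmonic vibrations.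

The barriers in electronic energy are 16.4 kcal/mol for the cyclopropyl member and 12.6 kcal/mol for the oxazol-2-yl member: the oxazol-2-yl member has the lower one, by 3.8 kcal/mol.

In the zero-point-corrected energy the calculation gives 17.9 kcal/mol for the cyclopropyl member and 14.0 kcal/mol for the oxazol-2-yl member, a gap of 3.9 kcal/mol with the oxazol-2-yl member as the lower.

Between electronic energy and the zero-point-corrected energy the two barriers move by +1.5 kcal/mol (the cyclopropyl member) and +1.4 kcal/mol (the oxazol-2-yl member); the gap, the oxazol-2-yl member's barrier less the cyclopropyl member's, goes from -3.8 kcal/mol to -3.9 kcal/mol: a move of 0.1 kcal/mol.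

For the 178 pairs counted in this class, which 125 reactions make up, the median size of a barrier's move is 1.5 kcal/mol, that of a gap's move 0.1 kcal/mol; 0.2 kcal/mol or less holds for eight of ten gaps; counted over the 128 pairs whose gap is called in electronic energy: the same order in the zero-point-corrected energy in 126, the other order in none, too close to call in 2; this pair is among those counted.

When a further pair of the class is taken up, the estimate of the gap in the zero-point-corrected energy is the gap in electronic energy, to within 0.2 kcal/mol in eight cases of ten; a barrier by itself moves by 1.5 kcal/mol in the median, at least twice as far as a gap (0.1 kcal/mol); none of these numbers says how accurate the harmonic treatment is.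

This pair's gap moves by 0.1 kcal/mol, within the 0.2 kcal/mol that eight of ten keep; the pair's order holds: the oxazol-2-yl member has the lower barrier in electronic energy and in the zero-point-corrected energy.

How often such an estimate holds was counted on some computed cases of the class; for further cases it may hold less often.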